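The bonds to be made in `c1ccccc1/C=C(/[CH:8]=[CH:2]/C(Nc1ccccc1)=O)CC.[cH:1]1o[cH:4][cH:5][cH:9]1>>c1cc(ccc1)NC(=O)[C@H:2]1[C@@H:1]2[CH:9]=[CH:5][C@H:4]([C@@H:8]1/C(CC)=C/c1ccccc1)O2` are C8-C4 and C2-C1. No bond has to break outright. C8-C2, C4-C5 and C9-C1 each drop to a single bond, and C5-C9 turns into a double bond. As drawn, the step is a Diels-Alder reaction.

In the substrate `c1cccc(/C=C(CC)/[CH:8]=[CH:2]/C(Nc2ccccc2)=O)c1`, C2 carries a carbonyl group whose nitrogen bears a phenyl ring. C8 carries the carbon of another alkene, and that carbon bears an ethyl group and is double-bonded to a carbon with a phenyl ring. In the furan `o1[cH:1][cH:9][cH:5][cH:4]1`, C1 and C4 are the two ring carbons bonded to oxygen, and each carries one hydrogen. In the product, this oxygen bridges C1 and C4. The product holds a six-membered carbon ring spanned by that oxygen. OrbMol v2 (a neural network potential) supplied both geometries and energies. The potential was trained to match ωB97M-V with def2-TZVPD. A small network taught on similar steps at the potential's target DFT level corrected geometries and energies alike.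

The two ends of the substrate's reacting alkene bear different groups, while the two furan carbons bear the same atoms. Are the two new bonds equally long at the transition state, and what are their bond orders? In what comes next, bond orders (Wiberg) and charges stem from GFN2-xTB. The optimised transition state shows lengths of 2.06 Å for C8-C4 and 2.12 Å for C2-C1. The two new bonds stand at C8-C4 with a bond order of 0.40 and C2-C1 with a bond order of 0.37.

What of the bonds that were drawn in the reactants? The substrate's reacting alkene appears as C8-C2 with a bond order of 1.38 at the saddle. The furan ring has C4-C5 with a bond order of 1.28, C5-C9 with a bond order of 1.57 and C9-C1 with a bond order of 1.29. Which partner gives electrons to the other? The furan has given up electron density at the saddle point, and the substrate has taken up electron density at the saddle point.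

In the product, the computation finds C8-C4 at 1.56 Å in the path's last minimum and C2-C1 at 1.57 Å in the path's last minimum.

What is the barrier, and where does the step end? The scale is gas-phase electronic energy, from the two partners' complex. This step has a 30.6 kcal/mol barrier. For the two sides, the calculation returns an energy of reaction of 1.6 kcal/mol between the minima at either end. One arrangement and conformer of the partners was followed, and a lower one is not ruled out. The carbonyl group on the alkene lies away from the diene (exo), and the other approach is not told here.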